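Notes for future me. Start at the reactant end of the path, `CC#[N+][N-]/C(C)=C(\C)OCC`, and read the step as drawn: `CCO/[C:5](=[C:2](\C)[N-:8][N+:7]#[C:1]C)[CH3:9]>>CCO[C:5](/[C:2](C)=[N:8]\[N:7]=[CH:1]\C)=[CH2:9]`.

Atom by atom, the left side comes first. C1 carries a methyl group and a triple bond to N7. N7 bears the formal plus charge and N8 the formal minus charge. N8 is joined to C2, which carries a methyl group and a double bond to C5. C5 carries the ethoxy group and the methyl carbon C9, and H9 is one of the three hydrogens on C9.

On the right side, C1 carries the former H9, its methyl group and a double bond to N7. N7 and N8 are joined by a single bond, and N8 has a double bond to C2. C5 still holds the ethoxy group, and C9 is now a methylene end with two hydrogens. The formal charges on N7 and N8 are gone. The methyl groups on C1 and C2 and the ethoxy group are drawn alike on both sides.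

As drawn, from left to right, this step is a [1,6] shift of hydrogen from a methyl group, cis to the dipole on the far carbon of the vinyl group, to the nitrile carbon of an N-vinyl nitrile imine, giving an azine. This shift is one of two rival steps of this nitrile imine, and this calculation does not show it to beat the other, ring closure to a 4H-pyrazole.

As drawn, H9-C9 breaks and H9-C1 forms. In the same step, C9-C5 rises to a double bond, C5-C2 drops to a single bond and C2-N8 rises to a double bond. N7-C1 is drawn triple on the left and double on the right.

Conventions for these notes: the level is B3LYP-D3(BJ)/def2-SVP in the gas phase, the energies are given in electronic energy and a barrier is counted from the minimum at the reactant end of the path, unless something else is named. Also, charges are IAO charges and bond orders are Wiberg bond orders in the IAO basis.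

Now watch H9, sitting between C9 and C1: once 28% of the stretch of the path in which the bonds change lies behind, the electronic energy at B3LYP-D3(BJ)/def2-SVP in the gas phase has come to 11.8 kcal/mol above the minimum at the reactant end of the path; H9-C1 measures 1.77 Å (bond order 0.12), H9-C9 measures 1.13 Å (0.82).

Where does the transition state lie? The transition state is reached at 52% of the stretch of the path in which the bonds change. What do H9-C1 and H9-C9 look like there? Once 52% of the stretch of the path in which the bonds change lies behind, the electronic energy at B3LYP-D3(BJ)/def2-SVP in the gas phase has come to 17.0 kcal/mol above the minimum at the reactant end of the path; H9-C1 measures 1.41 Å (bond order 0.41), H9-C9 measures 1.33 Å (0.52).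

How high is that saddle point? In the calculation the step has a barrier that comes to 17.0 kcal/mol in electronic energy above the minimum at the reactant end of the path at B3LYP-D3(BJ)/def2-SVP in the gas phase. Beside it stands a barrier that comes to 20.3 kcal/mol in electronic energy above the minimum at the reactant end of the path at ωB97M-V/def2-TZVP//B3LYP-D3(BJ)/def2-SVP in the gas phase.

Is the transition state early or late? Early or late is judged here by the bond orders: on average the two forming and breaking bonds have come 45% of their way at the transition state (early under 40%, late over 60%), which makes it central; the place on the way, in per cent of the stretch, is a second measure.

Turn again to H9 and its two neighbours, C1 and C9: once 97% of the stretch of the path in which the bonds change lies behind, the electronic energy at B3LYP-D3(BJ)/def2-SVP in the gas phase has come to 0.9 kcal/mol above the minimum at the reactant end of the path; H9-C1 measures 1.10 Å (bond order 0.87), H9-C9 measures 2.00 Å (0.05).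

From the point at 97% of that stretch the energy has 26.0 kcal/mol yet to fall to the minimum at the product end of the path. The calculation gives a reaction energy that comes to -25.1 kcal/mol in electronic energy between the minima at the two ends of the path at B3LYP-D3(BJ)/def2-SVP in the gas phase.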